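We start with what stands on the board: `CC[C:1](=[O:5])/[CH:7]=[C:3](/C)[O:8][C:2](=O)c1ccccc1Cl>>CC/[C:1]([O:5][C:2](=O)c1ccccc1Cl)=[CH:7]/[C:3](C)=[O:8]`. C1 carries the ethyl group and the carbonyl oxygen O5. C3 carries the methyl group and O8, and C7, with its one hydrogen, stands between them. O8 also bears C2, the carbonyl carbon of a benzoyl group with a chlorine in the ortho position.

As drawn, from left to right, this step is a 1,5-shift of an acyl group between the two oxygens of an enol ester of a 1,3-dicarbonyl compound.

Reading the two sides, we see that O5-C2 forms and O8-C2 breaks. In the drawing, C1-C7 rises to a double bond and C3-O8 rises to a double bond, while O5-C1 drops to a single bond and C7-C3 drops to a single bond.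

What should this cost? The forecaster reasoned that O5 is a weak nucleophile held close to C2 by the conjugated backbone. It thought the ortho chlorine should make C2 somewhat more electrophilic. The forecaster pictured a tetrahedral C2 bound partly to both oxygens. It concluded that this passage would set the price of the barrier.

For the other end, the forecaster reasoned that the two sides differ only in which carbon carries the ketone. It thought a ketone next to the ethyl group should be marginally better off than one next to the methyl group. It also expected the ester oxygen on C1 to cost a little, and it expected the product to lie slightly above the reactant.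

Now we need a convention. Barriers are counted from the reactant at its lowest located minimum; unless something else is named they are given in electronic energy, in the gas phase, at ωB97M-V/def2-TZVP//B3LYP-D3(BJ)/def2-SVP. On that footing, the calculation gives a barrier in electronic energy above the reactant at its lowest located minimum at ωB97M-V/def2-TZVP//B3LYP-D3(BJ)/def2-SVP in the gas phase that comes to 12.6 kcal/mol. The blind forecast of 28.0 kcal/mol for the barrier in electronic energy above the reactant at its lowest located minimum at ωB97M-V/def2-TZVP//B3LYP-D3(BJ)/def2-SVP in the gas phase lies 15.4 kcal/mol over the calculated value.

Let us walk through the kinds of energy. With the vibrational ground state included, we write a barrier in electronic energy with zero-point energy above the reactant at its lowest located minimum at ωB97M-V/def2-TZVP//B3LYP-D3(BJ)/def2-SVP in the gas phase that comes to 12.1 kcal/mol. The enthalpy of activation is the heat content of the saddle point over that of the reactant, with zero-point, thermal and pressure-volume terms included. For that quantity we write a barrier in enthalpy above the reactant at its lowest located minimum at ωB97M-V/def2-TZVP//B3LYP-D3(BJ)/def2-SVP in the gas phase that comes to 11.7 kcal/mol. Next on the board comes a barrier in free energy (harmonic, 1 atm) above the reactant at its lowest located minimum at ωB97M-V/def2-TZVP//B3LYP-D3(BJ)/def2-SVP in the gas phase that comes to 12.6 kcal/mol. The low modes get their own treatment in a barrier in free energy (low modes after Grimme, 1 atm) above the reactant at its lowest located minimum at ωB97M-V/def2-TZVP//B3LYP-D3(BJ)/def2-SVP in the gas phase that comes to 12.6 kcal/mol. A new standard state brings a barrier in free energy (harmonic, 1 M) above the reactant at its lowest located minimum at ωB97M-V/def2-TZVP//B3LYP-D3(BJ)/def2-SVP in the gas phase that comes to 12.6 kcal/mol. Both changes at once bring a barrier in free energy (low modes after Grimme, 1 M) above the reactant at its lowest located minimum at ωB97M-V/def2-TZVP//B3LYP-D3(BJ)/def2-SVP in the gas phase that comes to 12.6 kcal/mol.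

We keep the geometries and change the method: on the geometries optimised at B3LYP-D3(BJ)/def2-SVP, the saddle point's and those of the minima on both sides, the barrier in electronic energy above the reactant at its lowest located minimum in the gas phase comes to 12.1 kcal/mol at B3LYP-D3(BJ)/def2-SVP, 12.1 kcal/mol at B3LYP/6-31G(d), 14.2 kcal/mol at M06-2X/6-311+G(d,p), 14.4 kcal/mol at M06-2X/6-31G(d) and 12.6 kcal/mol at ωB97M-V/def2-TZVP. Taking the comparisons one at a time, in electronic energy in the gas phase, the change from B3LYP-D3(BJ)/def2-SVP to B3LYP/6-31G(d)//B3LYP-D3(BJ)/def2-SVP moves the barrier, counted from the reactant at its lowest located minimum, by 0.1 kcal/mol, which counts as about the same. Next, in electronic energy in the gas phase, the change from B3LYP-D3(BJ)/def2-SVP to M06-2X/6-31G(d)//B3LYP-D3(BJ)/def2-SVP raises the barrier, counted from the reactant at its lowest located minimum, by 2.3 kcal/mol. Then, in electronic energy in the gas phase, the change from B3LYP-D3(BJ)/def2-SVP to M06-2X/6-311+G(d,p)//B3LYP-D3(BJ)/def2-SVP raises the barrier, counted from the reactant at its lowest located minimum, by 2.1 kcal/mol.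

Where does the step lead? We write a reaction energy in electronic energy between the minima at the two ends of the path at ωB97M-V/def2-TZVP//B3LYP-D3(BJ)/def2-SVP in the gas phase that comes to 0.4 kcal/mol. The geometry's own level has a reaction energy in electronic energy between the minima at the two ends of the path at B3LYP-D3(BJ)/def2-SVP in the gas phase that comes to 0.5 kcal/mol. We also note a reaction energy in electronic energy between the separate, relaxed molecules of the two sides at ωB97M-V/def2-TZVP//B3LYP-D3(BJ)/def2-SVP in the gas phase that comes to 0.4 kcal/mol. The blind forecast of 0.5 kcal/mol for the reaction energy in electronic energy between the separate, relaxed molecules of the two sides at ωB97M-V/def2-TZVP//B3LYP-D3(BJ)/def2-SVP in the gas phase lies 0.1 kcal/mol over the calculated value and counts as a hit.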